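The reactant `C[CH2:9][CH2:6][N+:4](C)(C)[CH-:2]c1ccco1` has a formally positive nitrogen, N4, bearing two methyl groups, the propyl chain through C6, and C2. This C2 is a formally negative carbon that carries one hydrogen and a furan ring. Along the chain, C9 stands next to C6 and bears H9 and the terminal methyl group. The step as drawn is `C[CH2:9][CH2:6][N+:4](C)(C)[CH-:2]c1ccco1>>C[CH:9]=[CH2:6].C[N:4](C)[CH2:2]c1ccco1`. The step drawn here, read from left to right, is an alpha',beta elimination of a free ammonium ylide over five centres, the ylide carbon taking the beta hydrogen, giving an alkene and a tertiary amine. H9 has to pass from C9 to C2, so H9-C2 forms, H9-C9 breaks and C6-N4 breaks as well. C9-C6 rises to a double bond in the alkene `[CH2:6]=[CH:9]C`, and N4 ends up in the amine `C[N:4](C)[CH2:2]c1ccco1`. Charges are IAO charges and bond orders are Wiberg bond orders in the IAO basis, at B3LYP-D3(BJ)/def2-SVP. How long are the three bonds at the transition state, and does the hydrogen move while N4 still holds on to C6? The optimised saddle point has lengths of 1.74 Å for H9-C2 and 1.20 Å for H9-C9 and 2.23 Å for C6-N4 at the transition state. The two breaking bonds start out with H9-C9 at 1.10 Å at the reactant end of the path and C6-N4 at 1.53 Å. Which of the three has come furthest in bond order? C6-N4 stands at 64% of its change in bond order at the transition state, while H9-C9 stands at 25% of its change in bond order. C6-N4 is further along than H9-C9 at the transition state, and H9-C9 and H9-C2 are about equally far along at the transition state. Where does this place the saddle point on the path? On average the three forming and breaking bonds stand at 37% of their change in bond order at the transition state, and the transition state is early. Which atoms take part in the shift of charge? The ylide carbon holds a charge of -0.45 e on C2 at the reactant end of the path, then a charge of -0.21 e on C2 at the transition state. The nitrogen holds a charge of 0.09 e on N4 at the reactant end of the path, then a charge of -0.04 e on N4 at the transition state. How high is the climb to this point, and where does the step end? Here the level is PBE0-D3(BJ)/def2-TZVP//B3LYP-D3(BJ)/def2-SVP in the gas phase, energies are told in electronic energy with zero-point energy and a barrier is measured from the minimum at the reactant end of the path, save where something else is named. The calculation gives a barrier that comes to 10.4 kcal/mol above the minimum at the reactant end of the path, in electronic energy with zero-point energy at PBE0-D3(BJ)/def2-TZVP//B3LYP-D3(BJ)/def2-SVP in the gas phase. The step closes with a reaction energy that comes to -32.0 kcal/mol between the minima at the two ends of the path, in electronic energy with zero-point energy at PBE0-D3(BJ)/def2-TZVP//B3LYP-D3(BJ)/def2-SVP in the gas phase.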